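How high a barrier stands between a carbon radical and one new carbon-carbon bond? Drawn out, the step is `C[CH:9]N(Cc1ccc([N+]([O-])=O)cc1)S(=O)(=O)c1cc(Cl)ccc1Cl.O(C)C(=O)[CH:2]=[CH2:5]>>C(c1ccc(cc1)[N+](=O)[O-])N([C@H:9]([CH2:5][CH:2]C(=O)OC)C)S(c1c(ccc(c1)Cl)Cl)(=O)=O`. The change drawn is an addition of a carbon radical to an alkene that bears an acceptor group.

Before asking for any number, read the structures with care. In the substrate, C9 carries a methyl group, one hydrogen and a nitrogen; that nitrogen also bears a nitrobenzyl group and a sulfonyl group with a dichlorophenyl ring. In the methyl acrylate, C5 is the methylene end of the alkene and C2 carries the ester group. As drawn, one bond forms, C9-C5, and none breaks. C5-C2 falls to a single bond, and in the product C2 holds the open valence next to the ester group.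

What has to be known next? How close do C9 and C5 stand at the transition state, and how much has C5-C2 stretched there? A drawing cannot say. The forming bond has C9-C5 measuring 2.24 Å at the transition state, against C9-C5 measuring 1.54 Å at the path's product end. For the alkene bond, the three pictures give a C5-C2 distance of 1.32 Å at the start of the path, C5-C2 measuring 1.36 Å in the transition structure and C5-C2 measuring 1.48 Å at the path's product end.

Lengths alone leave the opening question open, and a sceptic wants to know what stands behind any energy. One convention comes here: barriers start from the complex of the two partners, in gas-phase electronic energy. The origin of energies and structures is OrbMol v2 (a neural network potential). So how high is it? The calculation arrives at a barrier that comes to 6.4 kcal/mol. And where does the step finish? The balance is a reaction energy of -19.8 kcal/mol from the first minimum to the last. The start is one located arrangement of the partners, in one conformer, which need not be the lowest. The potential approximates ωB97M-V/def2-TZVPD.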